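Question: for the step `C[CH:6]=[N+:2]=[N-:5].CC(=O)N[C:7](C)=[CH2:1]>>CC(=O)N[C@@:7]1(C)[C@H:6](C)[N:2]=[N:5][CH2:1]1`, how high is the barrier, and how far does that number differ from one level of theory to another?

C6-C7 and N5-C1 have to be made, and these are the two new bonds. C6-N2 drops to a single bond, and C7-C1 drops to a single bond. In the diazo partner `C[CH:6]=[N+:2]=[N-:5]`, C6 bears a methyl group and a hydrogen, N2 is the central nitrogen with its formal positive charge, and N5 is the terminal nitrogen with its formal negative charge. In the alkene `[CH2:1]=[C:7](C)NC(C)=O`, C7 bears a methyl group and the amide nitrogen, and C1 is a methylene end. The product `CC(=O)N[C@]1(C)CN=N[C@H]1C` has a five-membered ring and no formal charges.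

As drawn, from left to right, this step is a 1,3-dipolar cycloaddition of a diazo compound to an alkene.

The geometries were found at B3LYP-D3(BJ)/def2-SVP: the saddle point and the minima on both sides were optimised there, and every other level is a single point on those structures. At the saddle point the reacting atoms form a ring of five atoms. How high is the barrier at the geometry's own level, what do the single points give, and how wide is the spread?

The energies use the setting, unless another is named: electronic energy, B3LYP-D3(BJ)/def2-SVP, the gas phase, with a barrier measured from the complex of the two partners. For the step itself the calculation starts from a barrier of 21.6 kcal/mol at B3LYP-D3(BJ)/def2-SVP in the gas phase, in electronic energy, above the complex of the two partners. The first single point gives a barrier of 21.8 kcal/mol at B3LYP/6-31G(d)//B3LYP-D3(BJ)/def2-SVP in the gas phase, in electronic energy, above the complex of the two partners. The next entry is a barrier of 21.9 kcal/mol at M06-2X/6-31G(d)//B3LYP-D3(BJ)/def2-SVP in the gas phase, in electronic energy, above the complex of the two partners. With the other basis set comes a barrier of 22.2 kcal/mol at M06-2X/6-311+G(d,p)//B3LYP-D3(BJ)/def2-SVP in the gas phase, in electronic energy, above the complex of the two partners. The row continues with a barrier of 20.2 kcal/mol at PBE0-D3(BJ)/def2-SVP//B3LYP-D3(BJ)/def2-SVP in the gas phase, in electronic energy, above the complex of the two partners. It closes with a barrier of 24.7 kcal/mol at ωB97X-D/def2-TZVP//B3LYP-D3(BJ)/def2-SVP in the gas phase, in electronic energy, above the complex of the two partners.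

What do the same levels give for the product end of the path? The step has a reaction energy of -20.9 kcal/mol at B3LYP-D3(BJ)/def2-SVP in the gas phase, in electronic energy, between the minima at the two ends of the path. The first single point gives a reaction energy of -23.8 kcal/mol at B3LYP/6-31G(d)//B3LYP-D3(BJ)/def2-SVP in the gas phase, in electronic energy, between the minima at the two ends of the path. Next stands a reaction energy of -31.2 kcal/mol at M06-2X/6-31G(d)//B3LYP-D3(BJ)/def2-SVP in the gas phase, in electronic energy, between the minima at the two ends of the path. The other basis set brings a reaction energy of -29.0 kcal/mol at M06-2X/6-311+G(d,p)//B3LYP-D3(BJ)/def2-SVP in the gas phase, in electronic energy, between the minima at the two ends of the path. The row continues with a reaction energy of -29.6 kcal/mol at PBE0-D3(BJ)/def2-SVP//B3LYP-D3(BJ)/def2-SVP in the gas phase, in electronic energy, between the minima at the two ends of the path. It closes with a reaction energy of -27.8 kcal/mol at ωB97X-D/def2-TZVP//B3LYP-D3(BJ)/def2-SVP in the gas phase, in electronic energy, between the minima at the two ends of the path.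

How far, then, does each single point stand from the geometry's own level for the barrier? Taking the levels in the same order, set against B3LYP-D3(BJ)/def2-SVP, B3LYP/6-31G(d)//B3LYP-D3(BJ)/def2-SVP moves the barrier, counted from the complex of the two partners, by 0.2 kcal/mol: the two values count as about the same; both barriers are in electronic energy in the gas phase. Next, set against B3LYP-D3(BJ)/def2-SVP, M06-2X/6-31G(d)//B3LYP-D3(BJ)/def2-SVP moves the barrier, counted from the complex of the two partners, by 0.3 kcal/mol: the two values count as about the same; both barriers are in electronic energy in the gas phase. For the other basis set, set against B3LYP-D3(BJ)/def2-SVP, M06-2X/6-311+G(d,p)//B3LYP-D3(BJ)/def2-SVP moves the barrier, counted from the complex of the two partners, by 0.6 kcal/mol: the two values count as about the same; both barriers are in electronic energy in the gas phase. Then, set against B3LYP-D3(BJ)/def2-SVP, PBE0-D3(BJ)/def2-SVP//B3LYP-D3(BJ)/def2-SVP lowers the barrier, counted from the complex of the two partners, by 1.4 kcal/mol; both barriers are in electronic energy in the gas phase. Finally, set against B3LYP-D3(BJ)/def2-SVP, ωB97X-D/def2-TZVP//B3LYP-D3(BJ)/def2-SVP raises the barrier, counted from the complex of the two partners, by 3.1 kcal/mol; both barriers are in electronic energy in the gas phase.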